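How far does the barrier of this step depend on the method of calculation, and what do I allow for on the next step of its kind?

Let us read the groups off the drawing, `Fc1ccccc1[C:2]#[N+:5][CH-:4][C:1]1=[C:10]([CH3:9])CCC1>>Fc1ccccc1/[CH:2]=[N:5]/[CH:4]=[C:1]1/CCC[C:10]1=[CH2:9]`: C2 carries a fluorophenyl ring, with the fluorine on the ring carbon next to the point of attachment, and C9 is a methyl group on C10. As drawn, from left to right, this step is a [1,6] shift of hydrogen from a methyl group, cis to the dipole on the far carbon of the vinyl group, to the nitrile carbon of a C-vinyl nitrile ylide, giving a 2-azatriene. In the reactant, `[CH3:9][C:10]1=[C:1]([CH-:4][N+:5]#[C:2]c2ccccc2F)CCC1`, C2 is triple-bonded to N5, which carries the formal positive charge, and N5 is joined to C4, a CH carbon with the formal negative charge. C4 is attached to C1, and C1 is double-bonded to C10. The ring is a five-membered carbocycle closed by three methylene groups. C2 bears no hydrogen in the reactant, and H9 is one of the three hydrogens on C9. Between C9 and C2 lies the chain of C10, C1, C4 and N5. H9-C9 breaks and H9-C2 forms. In the same step, C9-C10 rises to a double bond, C1-C4 rises to a double bond, and C10-C1 drops to a single bond. The product, `[CH2:9]=[C:10]1CCC/[C:1]1=[CH:4]/[N:5]=[CH:2]/c1ccccc1F`, carries no formal charges: C9 is now a methylene end double-bonded to C10, C4 is a CH carbon double-bonded to C1, and C2 bears the former H9 and a double bond to N5.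

The geometries come from B3LYP-D3(BJ)/def2-SVP; the barriers, electronic energies in the gas phase, count from the reactant at its lowest located minimum. 19.0 kcal/mol at M06-2X/def2-TZVP, 18.0 kcal/mol at ωB97M-V/def2-TZVP: this step's barrier moves by -1.0 kcal/mol between the two. Computed alike, 166 steps of its class show a median move of -1.0 kcal/mol; eight of ten of those steps lie between -1.5 kcal/mol and -0.7 kcal/mol: this step lies inside that span. Take what M06-2X/def2-TZVP gives for the barrier of a next step computed alike, add the class's median, and the result estimates the ωB97M-V/def2-TZVP barrier within an allowance of 0.5 kcal/mol: for eight of ten or more of the counted steps the allowance was enough. With no median added, this step's two barriers, 19.0 kcal/mol and 18.0 kcal/mol, are 1.0 kcal/mol apart; the sum comes to 18.0 kcal/mol with the median, 0.0 kcal/mol away: within the allowance. This step is one of the 166 steps counted.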